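`CO[C@@:1]1(CC#N)[CH:6]=[CH:9][C:7]1=O`

Notes on this one, for later. C1 is the centre of the drawing: it bears a methoxy group and a cyanomethyl group, and it sits in a four-membered ring, bonded to C6 and to C7. C7 is the carbonyl carbon of that ring. C6 and C9 each carry one hydrogen and share the ring's double bond, and C9 closes the ring by its bond to C7. The step as drawn: `CO[C@@:1]1(CC#N)[CH:6]=[CH:9][C:7]1=O>>CO/[C:1](CC#N)=[CH:6]\[CH:9]=[C:7]=O`.

The step drawn here, read from left to right, is an electrocyclic ring opening of a cyclobutenone to a vinylketene.

Reading the bonds off the two sides: C7-C1 breaks. C6-C1 rises to a double bond, C7-C9 rises to a double bond, and C9-C6 drops to a single bond. C7 keeps its oxygen and becomes the central carbon of the ketene unit. In the product as drawn, the methoxy oxygen and C9 stand on the same side of the C6-C1 double bond. C1 keeps both of its groups.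

What should one make of this from the structures alone? The forecaster pictured bond stretching, rotation of the ring ends and the shift of the pi bonds happening together, so it expected a single stage through one transition state. The forecaster argued that the ring would have to open conrotatorily, with the two groups on C1 turning in opposite senses. From the drawn product, the forecaster inferred that the methoxy group would turn inward, while the cyanomethyl group would turn outward. The forecaster reasoned that a strong pi-donor such as methoxy should prefer the outward turn, and that forcing it inward should cost a penalty. The cyanomethyl group was expected to give little help in return. The forecaster assumed a baseline barrier for an unassisted opening, and it expected the inward turn of the methoxy group to add to that. The transition state was expected near the middle of the path, with the breaking bond partly stretched and the two ring ends partway through their rotation.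

Now the calculation. For all the energies below, unless something else is named, an energy here is an electronic energy at B3LYP-D3(BJ)/def2-SVP in the gas phase, and a barrier is counted from the minimum at the reactant end of the path. For the bonds, by bond order is meant the Wiberg bond order in the IAO basis, by charge the IAO charge.

The thing to look at in the molecule on the way up is the ring bond C7-C1, the one that breaks. At 52% of the stretch of the path in which the bonds change the electronic energy at B3LYP-D3(BJ)/def2-SVP in the gas phase is 29.6 kcal/mol above the minimum at the reactant end of the path, with C7-C1 at 2.03 Å (bond order 0.52).

Where along the stretch does the saddle point lie? The transition state lies at 62% of the stretch of the path in which the bonds change.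

How high is it? The climb to the saddle point comes out as a barrier of 31.5 kcal/mol in electronic energy above the minimum at the reactant end of the path at B3LYP-D3(BJ)/def2-SVP in the gas phase. Beside it goes a barrier of 36.3 kcal/mol in electronic energy above the minimum at the reactant end of the path at ωB97M-V/def2-TZVP//B3LYP-D3(BJ)/def2-SVP in the gas phase.

On the height, the blind forecast of 33.0 kcal/mol for the barrier in electronic energy above the minimum at the reactant end of the path at B3LYP-D3(BJ)/def2-SVP in the gas phase was 1.5 kcal/mol too high, which counts as a hit. The blind forecast that the transition state would be central holds: judged by how far the bond changes have come, the transition state is central. The forecast that the path would run in one stage holds: the path runs in one stage.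

The bond to look at next is again C7-C1. At 97% of the stretch of the path in which the bonds change the electronic energy at B3LYP-D3(BJ)/def2-SVP in the gas phase is 18.6 kcal/mol above the minimum at the reactant end of the path, with C7-C1 at 2.42 Å (bond order 0.11). The point at 97% of that stretch is not the path's end: its energy stands 28.3 kcal/mol above the minimum at the product end of the path. The calculation gives a reaction energy of -9.7 kcal/mol in electronic energy between the minima at the two ends of the path at B3LYP-D3(BJ)/def2-SVP in the gas phase.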